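The ring in which the bonds change can be traced straight off the drawn step, `CO[B:1](OC)[CH2:4]/[CH:2]=[CH:8]/C.FC[CH:5]=[O:7]>>CO[B:1](OC)[O:7][C@@H:5](CF)[C@H:8](C)[CH:2]=[CH2:4]`. At the saddle point the reacting atoms B1, C4, C2, C8, C5 and O7 form a ring of six, and its shape is a boat. The step drawn here, read from left to right, is an allylboration of an aldehyde.

Here is how I read the scheme. Boron carries two methoxy groups and the methylene end C4 of a butenyl chain, and that chain has a methyl group on C8. The aldehyde has a fluoromethyl group on its carbonyl carbon C5. Two bonds form, C8-C5 and B1-O7, and C4-B1 breaks. C2-C4 rises to a double bond. C8-C2 drops to a single bond. O7-C5 drops to a single bond.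

The saddle point and the minima on both sides were optimised at B3LYP-D3(BJ)/def2-SVP, and each other level is a single point on those geometries. Anyone picking a barrier out of a paper has plain questions to ask here. How high is this barrier at the level of the geometry? What do the other levels give for the same saddle point? And what number goes with the whole step?

The level is B3LYP-D3(BJ)/def2-SVP in the gas phase and the energies are given in electronic energy, unless something else is named; a barrier is counted from the separated molecules. The calculation starts us off with a barrier in electronic energy above the separated molecules at B3LYP-D3(BJ)/def2-SVP in the gas phase that comes to 3.6 kcal/mol.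

Now for the single points on those geometries. The next one has a barrier in electronic energy above the separated molecules at PBE0-D3(BJ)/def2-SVP//B3LYP-D3(BJ)/def2-SVP in the gas phase that comes to 1.4 kcal/mol. Starting from the pair as one complex, the step comes with a barrier in electronic energy above the complex of the two partners at PBE0-D3(BJ)/def2-SVP//B3LYP-D3(BJ)/def2-SVP in the gas phase that comes to 11.2 kcal/mol. One caution: in a basis of this size each partner borrows the other's basis functions once the two are close, which lowers the complex and the transition state by a few kcal/mol against the separated molecules (basis-set superposition).

One more level stands on these geometries. Then comes a barrier in electronic energy above the separated molecules at ωB97M-V/def2-TZVP//B3LYP-D3(BJ)/def2-SVP in the gas phase that comes to 11.5 kcal/mol.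

What about the whole step, from one side of the drawn equation to the other? The calculation has a reaction energy of -47.7 kcal/mol in electronic energy between the separate, relaxed molecules of the two sides at B3LYP-D3(BJ)/def2-SVP in the gas phase. The next single point gives a reaction energy of -49.9 kcal/mol in electronic energy between the separate, relaxed molecules of the two sides at PBE0-D3(BJ)/def2-SVP//B3LYP-D3(BJ)/def2-SVP in the gas phase. The remaining one has a reaction energy of -45.8 kcal/mol in electronic energy between the separate, relaxed molecules of the two sides at ωB97M-V/def2-TZVP//B3LYP-D3(BJ)/def2-SVP in the gas phase.

Back to the barrier, and to how far each single point stands from the geometry's own number, in the same order of levels. Set against B3LYP-D3(BJ)/def2-SVP, PBE0-D3(BJ)/def2-SVP//B3LYP-D3(BJ)/def2-SVP lowers the barrier, counted from the separated molecules, by 2.2 kcal/mol, both in electronic energy in the gas phase. Set against B3LYP-D3(BJ)/def2-SVP, ωB97M-V/def2-TZVP//B3LYP-D3(BJ)/def2-SVP raises the barrier, counted from the separated molecules, by 7.9 kcal/mol, both in electronic energy in the gas phase.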